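Step to keep straight, groups on the reacting atoms read off `CC(C)/[CH:1]=[S+:3]/[O-:9].Fc1c(F)c(F)c([CH:5]=[CH2:7])c(F)c1F>>CC(C)[C@H:1]1[S:3][O:9][C@@H:5](c2c(F)c(F)c(F)c(F)c2F)[CH2:7]1`. C1 carries an isopropyl group and one hydrogen, and it is double-bonded to S3. S3 in turn carries O9, and the drawing puts a formal plus charge on S3 and a formal minus charge on O9. That gives a three-atom chain C1, S3, O9, with sulfur in the middle and carbon and oxygen at the ends.

In the second partner, C5 and C7 are joined by a double bond. C5 carries one hydrogen and the pentafluorophenyl group, whose ring holds five fluorines, and its sixth carbon is the one bonded to C5. C7 is a bare methylene end with two hydrogens and no substituent.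

Which end goes to which? The product drawing settles that. C1 is bonded to the methylene C7, and O9 is bonded to C5, the carbon with the aryl group. Going round the product's ring: C1, S3, O9, C5, C7, back to C1. The isopropyl group stays on C1, between S3 and C7 in the ring, and the pentafluorophenyl group stays on C5, between O9 and C7. C7 is now the methylene link between the two substituted carbons. C1 and C5 are both stereocentres as drawn, and the formal charges on S3 and O9 are gone from the product. The saddle point here is the endo one, and at it the reacting atoms form a ring of five atoms.

Each number in a solvent rests on single points at the gas-phase geometries, in electronic energy at B3LYP-D3(BJ)/def2-SVP, and is set against the gas phase; the barrier is counted from the complex of the two partners; up to 0.5 kcal/mol counts as about the same.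

For this saddle point the calculation finds a barrier of 14.7 kcal/mol in the gas phase.

For acetonitrile, the conductor-like model raises the barrier by 0.6 kcal/mol; SMD leaves it unchanged to the tenth of a kcal/mol: the second counts as about the same as in the gas phase.

For toluene, the conductor-like model raises the barrier by 0.3 kcal/mol; SMD lowers it by 0.2 kcal/mol: both count as about the same as in the gas phase.

Between the two solvents in the conductor-like model the barrier differs by 0.3 kcal/mol, which counts as about the same.

Charges are IAO charges.

The labelled atoms are C1, S3 and O9 of the sulfur partner and C5 and C7 of the aryl-bearing partner: C1-C7 and O9-C5 form, C1-S3 and C7-C5 each drop to a single bond, and S3-O9 is a single line on both sides as drawn.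

Signs aside, the labelled atoms bear 0.43 e less charge at the transition state than at the reactant end of the path.

Take 100 steps computed alike whose labelled atoms bear over 0.10 e less charge, signs aside, at the transition state: acetonitrile in the conductor-like model lowers the barrier in 31 of them, leaves it about the same in 36 and raises it in 33; this step is among the 33 with the higher barrier; in SMD acetonitrile leaves this step's barrier about the same. On the same geometries the more reliable ωB97M-V/def2-TZVP gives this step a gas-phase barrier of 22.7 kcal/mol.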